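Let us put the two reactions side by side on the board and read them as drawn. The methyl member is `C[O:9][c:1]1[n:4][nH:7][cH:5][cH:3]1>>C[O:9][N:4]=[C:1]=[CH:3][CH:5]=[NH:7]`, the hydrogen member is `[n:4]1[c:1]([OH:9])[cH:3][cH:5][nH:7]1>>[N:4]([OH:9])=[C:1]=[CH:3][CH:5]=[NH:7]`. In both we start from a five-membered ring in which C1 carries O9, and C1 sits next to N4, which is joined to N7. The one thing we change sits directly on O9, an atom that gives up one bond and takes on another: a methyl group in `COc1cc[nH]n1`, a hydrogen in `Oc1cc[nH]n1`. The ring atoms and their hydrogens are untouched by the change.

What must happen is plain from the drawings. O9-C1 breaks, O9-N4 forms, and N4-N7 breaks, so the ring opens to a chain, `CON=C=CC=N` in one case and `N=CC=C=NO` in the other.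

What would one expect from the structures alone? The forecaster pictured O9 bridging C1 and N4 at the transition state, and it reasoned that the bridging oxygen would be short of electrons there. The forecaster argued that a methyl group should feed some electron density into that oxygen where a hydrogen would not. It expected the methyl member to have the lower barrier, and it guessed that the margin would be limited by what an alkyl group could give.

Now we need energies, and we fix the convention once: the level is ωB97M-V/def2-TZVP//B3LYP-D3(BJ)/def2-SVP in the gas phase and the energies are given in electronic energy, unless something else is named; a barrier is counted from the minimum at the reactant end of the path. On the two barriers, the blind forecast that the methyl member would have the lower barrier holds: the barrier in electronic energy above the minimum at the reactant end of the path at ωB97M-V/def2-TZVP//B3LYP-D3(BJ)/def2-SVP in the gas phase for the hydrogen member, 111.8 kcal/mol, is higher than that for the methyl member, 104.0 kcal/mol. The calculation puts the change in one figure: the barrier in electronic energy above the minimum at the reactant end of the path at ωB97M-V/def2-TZVP//B3LYP-D3(BJ)/def2-SVP in the gas phase of the methyl member lies 7.8 kcal/mol below that of the hydrogen member. On the size of that gap, the blind forecast of 1.5 kcal/mol for the gap by which the methyl member would lie below the other, both barriers taken in electronic energy above the minimum at the reactant end of the path at ωB97M-V/def2-TZVP//B3LYP-D3(BJ)/def2-SVP in the gas phase, came out 6.3 kcal/mol too small.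

Next we look at the two transition states, bond by bond. A word on the yardstick: the bond orders are of Wiberg's kind, in the IAO basis, at B3LYP-D3(BJ)/def2-SVP. The group stands on O9. We ask about the two bonds of O9, then about the ring bond. For the methyl member the calculation gives that at the transition state of the methyl member, O9-N4 is further along than O9-C1, and at the transition state of the methyl member, N4-N7 is further along than O9-N4. For the hydrogen member, at the transition state of the hydrogen member, O9-C1 is less advanced than O9-N4, and at the transition state of the hydrogen member, O9-N4 is less advanced than N4-N7. Setting the members against each other, the calculation finds that the two members are about the same in the O9-N4 distance, the O9-C1 distance, the N4-N7 distance, the share of its change in bond order that O9-N4 has made, the share of its change in bond order that O9-C1 has made and the share of its change in bond order that N4-N7 has made, all at the transition state. As for the place on the path, the transition state is late in both members.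

That leaves where the step ends, and here the calculation gives that the reaction energy in electronic energy between the minima at the two ends of the path at ωB97M-V/def2-TZVP//B3LYP-D3(BJ)/def2-SVP in the gas phase for the hydrogen member, 69.7 kcal/mol, is higher than that for the methyl member, 66.4 kcal/mol.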